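Start with what the drawing itself shows: `O=[C:9]=[CH:1]Br.C1CCC(C[CH:2]=[O:8])C1>>O=[C:9]1[C@@H:1](Br)[C@@H:2](CC2CCCC2)[O:8]1`. C1 carries a bromine and a hydrogen and is doubly bonded to C9, which also carries a doubly bonded oxygen. C2 is the aldehyde carbon, with a hydrogen, a doubly bonded O8 and a methylene group that leads to a cyclopentane ring.

As drawn, from left to right, this step is a [2+2] cycloaddition of a ketene with a carbonyl compound to a beta-lactone.

C1-C2 and C9-O8 are the new bonds, C1-C9 drops to a single bond, and C2-O8 drops to a single bond.

What has to be known next is how high the climb is. The forecaster reasoned that an uncatalysed thermal addition would have to pay for its activation. It pictured O8 engaging C9 first and the carbon-carbon bond closing later, and it thought that this uneven path would ease the climb. Bromine on C1 should stabilise negative charge at that end of the ketene, and that should ease the climb too. The alkyl group on C2 should make that carbon slightly less electrophilic. For the overall energy, two pi bonds would be traded for two sigma bonds, so the forecaster expected the step to release energy, and it expected the lactone ring to give back part of the gain.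

The level is ωB97M-V/def2-TZVP//B3LYP-D3(BJ)/def2-SVP in the gas phase and the energies are given in electronic energy, unless something else is named; a barrier is counted from the complex of the two partners.

For the saddle point of this step, the calculation finds a barrier in electronic energy above the complex of the two partners at ωB97M-V/def2-TZVP//B3LYP-D3(BJ)/def2-SVP in the gas phase that comes to 22.6 kcal/mol. The blind forecast of 28.0 kcal/mol for the barrier in electronic energy above the complex of the two partners at ωB97M-V/def2-TZVP//B3LYP-D3(BJ)/def2-SVP in the gas phase came out 5.4 kcal/mol too high.

Is that bare number the only honest answer? The vibrational ground state has to be asked about, and here the calculation has a barrier in electronic energy with zero-point energy above the complex of the two partners at ωB97M-V/def2-TZVP//B3LYP-D3(BJ)/def2-SVP in the gas phase that comes to 23.2 kcal/mol.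

The enthalpy of activation is the difference in heat content between the saddle point and its starting minimum, with thermal motion included. Its value here is a barrier in enthalpy above the complex of the two partners at ωB97M-V/def2-TZVP//B3LYP-D3(BJ)/def2-SVP in the gas phase that comes to 21.9 kcal/mol.

What happens once entropy enters the count? This step has a barrier in free energy (harmonic, 1 atm) above the complex of the two partners at ωB97M-V/def2-TZVP//B3LYP-D3(BJ)/def2-SVP in the gas phase that comes to 26.6 kcal/mol. Handling the softest vibrations separately gives a barrier in free energy (low modes after Grimme, 1 atm) above the complex of the two partners at ωB97M-V/def2-TZVP//B3LYP-D3(BJ)/def2-SVP in the gas phase that comes to 25.2 kcal/mol. The standard state remains to be checked: the calculation has a barrier in free energy (harmonic, 1 M) above the complex of the two partners at ωB97M-V/def2-TZVP//B3LYP-D3(BJ)/def2-SVP in the gas phase that comes to 26.6 kcal/mol, and beside it a barrier in free energy (low modes after Grimme, 1 M) above the complex of the two partners at ωB97M-V/def2-TZVP//B3LYP-D3(BJ)/def2-SVP in the gas phase that comes to 25.2 kcal/mol.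

How much hangs on the functional and basis set, with the structures held fixed? With the saddle point and the minima on both sides kept as optimised at B3LYP-D3(BJ)/def2-SVP, the barrier in electronic energy above the complex of the two partners in the gas phase comes to 20.8 kcal/mol at B3LYP-D3(BJ)/def2-SVP, 21.6 kcal/mol at M06-2X/6-31G(d), 18.0 kcal/mol at PBE0-D3(BJ)/def2-TZVP, 23.6 kcal/mol at ωB97X-D/def2-SVP and 22.6 kcal/mol at ωB97M-V/def2-TZVP. Each comparison can be taken singly. Set against B3LYP-D3(BJ)/def2-SVP, M06-2X/6-31G(d)//B3LYP-D3(BJ)/def2-SVP moves the barrier, counted from the complex of the two partners, by 0.8 kcal/mol, which counts as about the same, both in electronic energy in the gas phase. Set against B3LYP-D3(BJ)/def2-SVP, PBE0-D3(BJ)/def2-TZVP//B3LYP-D3(BJ)/def2-SVP lowers the barrier, counted from the complex of the two partners, by 2.8 kcal/mol, both in electronic energy in the gas phase. Set against B3LYP-D3(BJ)/def2-SVP, ωB97X-D/def2-SVP//B3LYP-D3(BJ)/def2-SVP raises the barrier, counted from the complex of the two partners, by 2.8 kcal/mol, both in electronic energy in the gas phase.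

And what of a surrounding medium? Going from the gas phase to a conductor-like polarizable continuum model of acetonitrile at B3LYP-D3(BJ)/def2-SVP, in electronic energy, lowers the barrier, counted from the complex of the two partners, by 1.6 kcal/mol, and going from the gas phase to the SMD (solvation model based on density) continuum model of acetonitrile at B3LYP-D3(BJ)/def2-SVP, in electronic energy, lowers the barrier, counted from the complex of the two partners, by 2.4 kcal/mol. The second solvent needs the same check: going from the gas phase to a conductor-like polarizable continuum model of toluene at B3LYP-D3(BJ)/def2-SVP, in electronic energy, moves the barrier, counted from the complex of the two partners, by 0.8 kcal/mol, which counts as about the same, and going from the gas phase to the SMD (solvation model based on density) continuum model of toluene at B3LYP-D3(BJ)/def2-SVP, in electronic energy, lowers the barrier, counted from the complex of the two partners, by 1.3 kcal/mol.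

One question is left: where does the step lead? It ends in the lactone `O=C1O[C@H](CC2CCCC2)[C@@H]1Br`, with a reaction energy in electronic energy between the minima at the two ends of the path at ωB97M-V/def2-TZVP//B3LYP-D3(BJ)/def2-SVP in the gas phase that comes to -32.3 kcal/mol. Beside it stands a reaction energy in electronic energy between the minima at the two ends of the path at B3LYP-D3(BJ)/def2-SVP in the gas phase that comes to -29.5 kcal/mol. The blind forecast of -24.0 kcal/mol for the reaction energy in electronic energy between the minima at the two ends of the path at ωB97M-V/def2-TZVP//B3LYP-D3(BJ)/def2-SVP in the gas phase came out 8.3 kcal/mol too high.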